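What happens to this four-membered ring compound, bond by bond?

Let us take it slowly, and begin with the drawing, `CS[C:3](=[S:6])[O:7][C:2]1(C(=O)C(F)(F)F)CC[CH2:5]1>>CS[C:3]([SH:6])=[O:7].O=C(C(F)(F)F)[C:2]1=[CH:5]CC1`, and with the groups on the reacting atoms. C2 carries the trifluoroacetyl group and O7. O7 links C2 to C3, and C3 carries a methylthio group and the double-bonded sulfur S6. The reactant holds a four-membered carbon ring. C2 and C5 are neighbours in that ring, and C5 bears H5.

As drawn, from left to right, this step is a Chugaev elimination.

Reading the two sides against each other, H5-S6 forms, while H5-C5 and C2-O7 break. C3-S6 drops to a single bond, O7-C3 rises to a double bond, and C5-C2 rises to a double bond. In the transition state the reacting atoms form a ring of six atoms.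

The forecaster reasoned that a tertiary C2 would ease cleavage of C2-O7. The forecaster argued that the trifluoroacetyl group would resist positive charge on C2. It reasoned that S6 would take up H5 readily. The forecaster concluded that the transfer of H5 to S6 would run ahead of the breaking of C2-O7. From this balance the forecaster guessed a value for the barrier. It expected a single passage through one transition state roughly midway along the path.

Now let us follow the path with the calculation in hand. For the numbers that come next, unless the sentence names something else, read every energy as electronic energy at B3LYP-D3(BJ)/def2-SVP in the gas phase and every barrier as measured from the minimum at the reactant end of the path. Also, by bond order is meant the Wiberg bond order in the IAO basis, by charge the IAO charge.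

Take the bonds H5-S6, H5-C5 and C2-O7: at 5% of the stretch of the path in which the bonds change, the electronic energy at B3LYP-D3(BJ)/def2-SVP in the gas phase is 15.2 kcal/mol above the minimum at the reactant end of the path, with H5-S6 at 2.28 Å (bond order 0.04), H5-C5 at 1.09 Å (0.90), C2-O7 at 1.57 Å (0.79).

Where does the transition state lie? The transition state comes at 56% of the stretch of the path in which the bonds change. Look at the same three bonds there: at 56% of the stretch of the path in which the bonds change, the electronic energy at B3LYP-D3(BJ)/def2-SVP in the gas phase is 30.9 kcal/mol above the minimum at the reactant end of the path, with H5-S6 at 1.87 Å (bond order 0.26), H5-C5 at 1.20 Å (0.65), C2-O7 at 2.09 Å (0.27). The blind forecast that the transition state would be central holds: judged by how far the bond changes have come at the transition state, 42% on average (under 40% early, over 60% late), the transition state is central; the per cent of the stretch says where it lies on the way, which is another measure.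

How high is the climb? In the calculation it comes out as a barrier of 38.9 kcal/mol in electronic energy above the minimum at the reactant end of the path at ωB97M-V/def2-TZVP//B3LYP-D3(BJ)/def2-SVP in the gas phase. The path's own figure is a barrier of 30.9 kcal/mol in electronic energy above the minimum at the reactant end of the path at B3LYP-D3(BJ)/def2-SVP in the gas phase. On that height, the blind forecast of 32.0 kcal/mol for the barrier in electronic energy above the minimum at the reactant end of the path at B3LYP-D3(BJ)/def2-SVP in the gas phase proved 1.1 kcal/mol too high, which counts as a hit.

Do the bonds change together or one after the other? The blind forecast that the path would run in one stage holds: along the path the bonds change in one stage. Turning to the sequence, the forecast that H5-S6 would change before C2-O7 along the path does not hold: along the path H5-S6 lags behind C2-O7. C2-O7 has made half of its change by 40% of the stretch of the path in which the bonds change, and H5-S6 has made half of its change by 68% of that stretch. Along the path H5-C5 lags behind C2-O7. H5-C5 has made half of its change by 66% of the stretch of the path in which the bonds change.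

Finally, the point at 56% of the stretch of the path in which the bonds change is not the path's end: its energy stands 28.9 kcal/mol above the minimum at the product end of the path. The step as a whole carries a reaction energy that comes to 2.0 kcal/mol in electronic energy between the minima at the two ends of the path at B3LYP-D3(BJ)/def2-SVP in the gas phase.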